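A: Look at the groups around the reacting atoms in `C[C@H:1]1[CH:5]=[C:2](c2cc(F)cc(F)c2)[CH2:6][N:7]=[N:9]1>>C/[CH:1]=[CH:5]\[C:2](c1cc(F)cc(F)c1)=[CH2:6].[N:7]#[N:9]`. C1 carries the methyl group and one hydrogen, and it is bonded to N9. C6 is a methylene carbon bonded to N7. N7 and N9 carry no substituent.

B: And the aryl ring?

A: It stands on C2, the carbon between C5 and C6, and it has fluorine on both meta positions. C5 carries one hydrogen and is double-bonded to C2.

B: What is the ring, atom by atom?

A: It is six-membered: C1, C5, C2, C6, N7, N9, and back to C1. As drawn, C5-C2 and N7-N9 are its two double bonds.

B: Which bonds have to go to reach the products?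

A: C1-N9 breaks. C6-N7 breaks. The two nitrogens leave as `[N:7]#[N:9]`, and N7-N9 rises to a triple bond.

B: What becomes of the four carbons left behind?

A: C1-C5 rises to a double bond, C2-C6 rises to a double bond, and C5-C2 drops to a single bond. The open chain is the diene `[CH2:6]=[C:2](/[CH:5]=[CH:1]\C)c1cc(F)cc(F)c1`, with C1 and C6 as its two ends. Those are the two carbons that held the nitrogens.

B: Does any new bond form between atoms that were apart?

A: None does. Two bonds break, and every other change is in the order of a bond already present.

B: And the substituents?

A: The aryl ring stays on C2 and the methyl group stays on C1 on both sides of the arrow. As drawn, the methyl group and C2 are cis across C1-C5.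

B: How high is the pass to those products?

A: Each number in a solvent rests on single points at the gas-phase geometries, in electronic energy at B3LYP-D3(BJ)/def2-SVP, and is set against the gas phase; the barrier is counted from the minimum at the reactant end of the path; up to 0.5 kcal/mol counts as about the same. For this step the calculation finds a barrier of 12.6 kcal/mol in the gas phase.

B: With the conductor-like model, acetonitrile raises the barrier by 2.3 kcal/mol; toluene raises it by 1.3 kcal/mol.

A: With SMD, acetonitrile raises the barrier by 3.0 kcal/mol; toluene raises it by 1.6 kcal/mol.

B: Between the conductor-like model and SMD the barrier differs most for acetonitrile: by 0.7 kcal/mol, SMD's being the higher.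

A: By charge is meant the IAO charge.

B: The labelled atoms, as drawn, are the ring atoms C1, C5, C2, C6, N7 and N9: C1-N9 and C6-N7 break, C1-C5 and C2-C6 rise to double bonds, N7-N9 rises to a triple bond, and C5-C2 drops to a single bond.

A: The labelled atoms bear about as much charge, whatever its sign, at the transition state as at the reactant end of the path. Of every 100 steps computed alike whose labelled atoms bear about as much charge, signs aside, at the transition state, acetonitrile in the conductor-like model lowers the barrier in 51, leaves it about the same in 33 and raises it in 16: this step is one of the 16 with the higher barrier; in SMD acetonitrile raises this step's barrier.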